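Student: When people quote "the barrier" for this loss of nitrogen, which number do they mean, and how many numbers are there to choose from?

Tutor: Start from the drawing, `COC(=O)[C@H]1[C@H]([N+](=O)[O-])[C@@H:7]2[N:2]=[N:3][C@@:4]1(C)[N:9]=[N:6]2>>COC(=O)[C@H]1[C@H]([N+](=O)[O-])[CH:7]=[N:2][N:3]=[C:4]1C.[N:6]#[N:9]`, and look at the bonds. C4-N9 and N6-C7 are the two bonds that break, and no bond forms between atoms that were unbonded. C4-N3 and C7-N2 each rise to a double bond and N6-N9 rises to a triple bond, while N2-N3 drops to a single bond. N6 and N9 leave as one small molecule. What stays behind is a six-membered ring bearing the ester group, the nitro group and a methyl group.

The step drawn here, read from left to right, is a retro-Diels-Alder loss of dinitrogen from the bicyclic adduct of an azine and an alkene.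

Now to your question, which really comes in three parts. How high is the saddle point between these two structures? Which kind of energy is being quoted? And from where does the count begin?

We need a convention before we need a number. What follows is electronic energy at ωB97M-V/def2-TZVP on geometries from B3LYP-D3(BJ)/def2-SVP in the gas phase wherever nothing else is named, with each barrier counted from the reactant at its lowest located minimum.

On that footing, the climb comes out as a barrier of 11.5 kcal/mol in electronic energy above the reactant at its lowest located minimum at ωB97M-V/def2-TZVP//B3LYP-D3(BJ)/def2-SVP in the gas phase. That is the bare electronic figure, and the other kinds of energy go on from it, one at a time.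

Take zero-point energy next, and the step shows a barrier of 9.7 kcal/mol in electronic energy with zero-point energy above the reactant at its lowest located minimum at ωB97M-V/def2-TZVP//B3LYP-D3(BJ)/def2-SVP in the gas phase.

Enthalpy comes after that, with a barrier of 10.0 kcal/mol in enthalpy above the reactant at its lowest located minimum at ωB97M-V/def2-TZVP//B3LYP-D3(BJ)/def2-SVP in the gas phase.

The free energy of activation is the difference in Gibbs free energy between the transition state and the starting point of the count, at a stated temperature and standard state.

The calculation places that quantity at a barrier of 9.4 kcal/mol in free energy (harmonic, 1 atm) above the reactant at its lowest located minimum at ωB97M-V/def2-TZVP//B3LYP-D3(BJ)/def2-SVP in the gas phase.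

Change the standard state, and the entry becomes a barrier of 9.4 kcal/mol in free energy (harmonic, 1 M) above the reactant at its lowest located minimum at ωB97M-V/def2-TZVP//B3LYP-D3(BJ)/def2-SVP in the gas phase.

Now go back to the first standard state and treat the low modes differently, which brings a barrier of 9.5 kcal/mol in free energy (low modes after Grimme, 1 atm) above the reactant at its lowest located minimum at ωB97M-V/def2-TZVP//B3LYP-D3(BJ)/def2-SVP in the gas phase.

Keep that treatment and change the standard state once more, and you reach a barrier of 9.5 kcal/mol in free energy (low modes after Grimme, 1 M) above the reactant at its lowest located minimum at ωB97M-V/def2-TZVP//B3LYP-D3(BJ)/def2-SVP in the gas phase.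

That leaves the starting point. The left side of the drawing is one single molecule, with one partner to consider. The end of the path is a starting point of its own, and from there the step shows a barrier of 11.5 kcal/mol in electronic energy above the minimum at the reactant end of the path at ωB97M-V/def2-TZVP//B3LYP-D3(BJ)/def2-SVP in the gas phase.

Last, look at where the step leads.

The step ends with a -39.1 kcal/mol reaction energy in electronic energy between the minima at the two ends of the path at B3LYP-D3(BJ)/def2-SVP in the gas phase.

It also shows a -41.0 kcal/mol reaction energy in electronic energy between the minima at the two ends of the path at ωB97M-V/def2-TZVP//B3LYP-D3(BJ)/def2-SVP in the gas phase.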